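The forecaster's first thought on seeing the two structures would be that a three-nitrogen dipole should add across a terminal alkene in one go. Let us put the molecules on the board so we all see the same thing: `N#CC[N:1]=[N+:6]=[N-:5].C1CC1[CH:4]=[CH2:3]>>N#CC[N:1]1[N:6]=[N:5][CH2:3][C@H:4]1C1CC1`. For the names, partner A is `N#CC[N:1]=[N+:6]=[N-:5]`, which bears N1, N5 and N6, and partner B is `[CH2:3]=[CH:4]C1CC1`, which bears C3 and C4. On paper the job is plain. N1 carries the cyanomethyl arm, N5 is the free end of the nitrogen chain, C4 carries the cyclopropyl ring, and C3 is the methylene end. N1-C4 forms, N5-C3 forms, and the five reacting atoms make up a ring.

Now the reasoning toward numbers. The forecaster reasoned that the cyano group, one carbon away from the dipole, should make it a slightly better electrophilic partner. It reasoned that the cyclopropyl group should act as a weak donor toward the alkene, which would help a little again. Even so, the forecaster expected a sluggish reaction, because the dipole would have to bend and the alkene would have to pyramidalise while neither should be strongly polarised. The barrier was therefore expected in the upper part of the range for cycloadditions of this kind.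

On geometry, the forecaster expected an uneven saddle point. The bond to the open methylene carbon should be the shorter one, and the bond to the carbon bearing the cyclopropyl ring should be the longer one. The forecaster thought that both new bonds would still be long against their final lengths and that the dipole would be only partly bent. Weighing this against the barrier and the energy release it pictured, the forecaster judged that the transition state should be central.

We turn to the optimised saddle point, and we take the bond at the substituted end to begin with. The structure has N1-C4 at 2.24 Å at the transition state, on its way to N1-C4 at 1.47 Å at the product end of the path. For this distance, the blind forecast of 2.35 Å for N1-C4 at the transition state was 0.11 Å too long, which counts as a hit. At the methylene end we find N5-C3 at 2.10 Å, which ends as N5-C3 at 1.48 Å at the product end of the path. The blind forecast of 2.15 Å for N5-C3 at the transition state was 0.05 Å too long, which counts as a hit.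

How far have the bonds come by then? A word on definitions before we answer: charges are IAO charges and bond orders are Wiberg bond orders in the IAO basis, at B3LYP-D3(BJ)/def2-SVP. In these terms, N1-C4 stands at 29% of its change in bond order at the transition state, and N5-C3 stands at 39% of its change in bond order. Within the two partners we read C4-C3 with a bond order of 1.54 and N1-N6 with a bond order of 1.39. As a summary of the new bonds, on average the two forming bonds stand at 34% of their change in bond order. Where the saddle point lies along the path: the blind forecast that the transition state would be central does not hold: the saddle point is early.

What does it cost to get there? Our convention for energies is this: the level is ωB97M-V/def2-TZVP//B3LYP-D3(BJ)/def2-SVP in the gas phase and the energies are given in electronic energy, unless something else is named; a barrier is counted from the complex of the two partners. We can split the climb between the two molecules, and there the electronic distortion energy of partner A at B3LYP-D3(BJ)/def2-SVP in the gas phase, 21.5 kcal/mol, is larger than that of partner B, 6.8 kcal/mol. Against that cost stands an electronic interaction energy of -17.8 kcal/mol between the two distorted partners at the transition state at B3LYP-D3(BJ)/def2-SVP in the gas phase. The charge moves as well: partner A has taken up 0.12 e of charge at the transition state. Beyond the saddle point the triazoline ring closes with a reaction energy of -29.1 kcal/mol in electronic energy between the minima at the two ends of the path at ωB97M-V/def2-TZVP//B3LYP-D3(BJ)/def2-SVP in the gas phase. That leaves the height of the climb itself, for which the calculation gives a barrier of 21.8 kcal/mol in electronic energy above the complex of the two partners at ωB97M-V/def2-TZVP//B3LYP-D3(BJ)/def2-SVP in the gas phase. Set against this value, the blind forecast of 21.0 kcal/mol for the barrier in electronic energy above the complex of the two partners at ωB97M-V/def2-TZVP//B3LYP-D3(BJ)/def2-SVP in the gas phase was 0.8 kcal/mol too low, which counts as a hit.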